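Which bonds have to change in `CC[C@@:3]1(c2ccc(C(C)=O)cc2)[CH2:1][C:4](=O)[O:7]1>>CC[C:3](c1ccc(C(C)=O)cc1)=[CH2:1].O=[C:4]=[O:7]`? Two have to break: C1-C4, which joins the methylene carbon to the carbonyl carbon, and C3-O7, which joins the ring oxygen to the carbon bearing the ethyl group and the aryl ring. No atoms that stand apart on the left have to be joined. C1-C3 rises to a double bond, and O7-C4 rises to a double bond, so carbon dioxide leaves with C4 and O7 in it. The four-membered ring of the reactant is gone on the right. The acetyl group on the aryl ring appears unchanged on both sides. The step drawn here, read from left to right, is a loss of carbon dioxide from a beta-lactone ([2+2] cycloreversion to an alkene).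

What has to be known next? How high does the saddle point between these two sides stand, and does that figure stay put when the level of theory is exchanged? The saddle point and the minima on both sides were optimised at B3LYP-D3(BJ)/def2-SVP, and every other level here is a single point on those geometries. What follows is electronic energy at B3LYP-D3(BJ)/def2-SVP in the gas phase wherever nothing else is named, with each barrier counted from the reactant at its lowest located minimum. The climb to the saddle point comes out as a barrier of 32.9 kcal/mol in electronic energy above the reactant at its lowest located minimum at B3LYP-D3(BJ)/def2-SVP in the gas phase. Is that figure a property of the molecule alone, or does it belong to its level? A single point on the same basis set brings a barrier of 38.6 kcal/mol in electronic energy above the reactant at its lowest located minimum at PBE0-D3(BJ)/def2-SVP//B3LYP-D3(BJ)/def2-SVP in the gas phase. Third comes a level with a functional and a basis set of its own, and there the calculation has a barrier of 39.6 kcal/mol in electronic energy above the reactant at its lowest located minimum at M06-2X/def2-TZVP//B3LYP-D3(BJ)/def2-SVP in the gas phase.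

How do the two sides of the step stand against each other? The level of the optimisation returns a reaction energy in electronic energy between the separate, relaxed molecules of the two sides at B3LYP-D3(BJ)/def2-SVP in the gas phase that comes to -7.5 kcal/mol. The single point on the same basis set brings a reaction energy in electronic energy between the separate, relaxed molecules of the two sides at PBE0-D3(BJ)/def2-SVP//B3LYP-D3(BJ)/def2-SVP in the gas phase that comes to -0.5 kcal/mol. The third level has a reaction energy in electronic energy between the separate, relaxed molecules of the two sides at M06-2X/def2-TZVP//B3LYP-D3(BJ)/def2-SVP in the gas phase that comes to -8.2 kcal/mol.

And what separates each single-point barrier from the barrier at the level of the optimisation? Going from B3LYP-D3(BJ)/def2-SVP to PBE0-D3(BJ)/def2-SVP//B3LYP-D3(BJ)/def2-SVP, in electronic energy in the gas phase, raises the barrier, counted from the reactant at its lowest located minimum, by 5.7 kcal/mol. Going from B3LYP-D3(BJ)/def2-SVP to M06-2X/def2-TZVP//B3LYP-D3(BJ)/def2-SVP, in electronic energy in the gas phase, raises the barrier, counted from the reactant at its lowest located minimum, by 6.7 kcal/mol.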